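On the ring of `[C@@H]1([C@H](C)O[C@H:2]([C@H:8]([O:3][C:4](C)=[O:9])[C@@H]1O)N1C(/C(=C2/C(c3c(cccc3)N2)=O)c2c1cccc2)=O)O>>C[C:4]([OH:9])=[O:3].c1cc2N/C(C(=O)c2cc1)=C1/c2c(cccc2)N([C:2]2O[C@H]([C@H](O)[C@@H](O)[CH:8]=2)C)C1=O`, C2 carries the ring oxygen, an amide nitrogen and H2, and the neighbouring C8 carries the acetate oxygen O3. The other ring neighbour of C8 bears a hydroxyl group. Within the acetate, C4 is bonded to O3, to a methyl group and to the carbonyl oxygen O9. This is a loss of acetic acid from an acetate. One bond forms and two break: O9-H2 forms, while O3-C8 and C2-H2 break. In the drawn products, C4-O3 is the carbonyl bond of acetic acid, C4-O9 has dropped to a single bond and C8-C2 is a ring double bond.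

From these structures, the forecaster pictured O9 taking H2 from C2 while O3-C8 broke. It reasoned that the stretch of O3-C8 would run ahead of the hydrogen transfer and would leave partial positive charge on C8. The forecaster thought that the neighbouring carbons would withdraw electrons, destabilise that charge and raise the barrier. The forecaster argued that the ring would have to twist to bring H2 and the acetate close, at a further cost. Partial offsets were expected from a more acidic H2 and from donation by the ring oxygen and nitrogen into the forming double bond. At the saddle point, O3-C8 should be strongly stretched, and the hydrogen should sit roughly between C2 and O9.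

The two breaking bonds are O3-C8 at 1.44 Å at the path's start and C2-H2 at 1.09 Å at the start of the path. The computed saddle point shows O9-H2 of length 1.29 Å and O3-C8 at 1.98 Å and C2-H2 at 1.35 Å. On the carbon-oxygen bond, the forecast of 2.10 Å for O3-C8 ended up 0.12 Å too long. The guess of 1.30 Å for C2-H2 turned out 0.05 Å too short. The product side has an O9-H2 length of 0.99 Å at the path's end.

The bond orders are Wiberg's, from GFN2-xTB. The three bonds that form or break appear as O9-H2 with a bond order of 0.38 at the saddle point, O3-C8 with a bond order of 0.33 and C2-H2 with a bond order of 0.41. The acetate and the ring carbons contribute C4-O9 with a bond order of 1.47, C4-O3 with a bond order of 1.42 and C8-C2 with a bond order of 1.32.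

How high is the step? For the energies, numbers mean gas-phase free energy (Grimme's treatment of low modes, 298 K, 1 atm), measured from the path's first minimum. The origin of the geometries and energies is a neural network potential, OrbMol v2. The potential mimics ωB97M-V/def2-TZVPD. A small network trained on related steps at the potential's target DFT level corrected the electronic energies. The calculation returns an activation barrier of 38.3 kcal/mol. The blind guess of 47.0 kcal/mol for the barrier lay 8.7 kcal/mol too high. For the step as a whole, the calculation returns a -15.8 kcal/mol reaction energy between the minima at either end, the products lying together as one complex. The path started from a single starting conformer. Not drawn is a hydrogen bond at the end, from the former H2 to a carbonyl oxygen. A hydrogen bond that is not drawn joins a hydroxyl hydrogen to O3 at the transition state and at the end. The correction enters the electronic energy only, and the thermal terms are the potential's own.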